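`CC[C:4]#[N+:5][O-:2].CC[C:7](C)=[CH2:9]`

Five atoms make up the ring in which the bonds change at the transition state: C4, N5 and O2 of `CC[C:4]#[N+:5][O-:2]`, with C7 and C9 of `CC[C:7](C)=[CH2:9]`. C7 carries a methyl and an ethyl group, and C9 is the plain methylene end. The two ends of the double bond are different, so the two molecules can join in two ways, and a chemist planning this addition needs to know which regioisomer to look for.

On the substituted carbon at carbon path, `CC[C:4]#[N+:5][O-:2].CC[C:7](C)=[CH2:9]>>CC[C:4]1=[N:5][O:2][CH2:9][C@:7]1(C)CC`, C4-C7 forms and O2-C9 forms, giving `CCC1=NOC[C@]1(C)CC`. On the substituted carbon at oxygen path, `CC[C:4]#[N+:5][O-:2].CC[C:7](C)=[CH2:9]>>CC[C:4]1=[N:5][O:2][C@@:7](C)(CC)[CH2:9]1`, C4-C9 forms and O2-C7 forms, giving `CC[C:4]1=[N:5][O:2][C@@:7](C)(CC)[CH2:9]1`. In both products C7-C9 drops to a single bond. Each product holds a ring of five atoms, with C4 double bonded to N5 and N5 bonded to O2. The two rings differ in one thing: the neighbour of the carbon that bears the methyl and ethyl groups, which is C4 in one and O2 in the other.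

That leaves three questions. How far have the new bonds come at each transition state? How high is each barrier? Where do the two transition states differ?

To follow the bonds I use computed orders: the charges are IAO charges and the bond orders are of Wiberg's kind, in the IAO basis, at B3LYP-D3(BJ)/def2-SVP. Take C4-C7 and O2-C9 in the optimised structure: C4-C7 has made 31% of its change in bond order at the transition state of the substituted carbon at carbon path, and O2-C9 has made 26% of its change in bond order. Now the other pairing, C4-C9 and O2-C7: C4-C9 has made 29% of its change in bond order at the transition state of the substituted carbon at oxygen path, and O2-C7 has made 20% of its change in bond order.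

Next come the barriers, both measured from the same starting pair. Energies are given in electronic energy at ωB97M-V/def2-TZVP//B3LYP-D3(BJ)/def2-SVP in the gas phase, unless something else is named, and a barrier is counted from the separated molecules. The calculation finds that going from the substituted carbon at oxygen path to the substituted carbon at carbon path raises the barrier in electronic energy above the separated molecules at ωB97M-V/def2-TZVP//B3LYP-D3(BJ)/def2-SVP in the gas phase by 4.5 kcal/mol, from 13.5 kcal/mol to 18.0 kcal/mol. The substituted carbon at oxygen path is favoured over the substituted carbon at carbon path, of the paths computed.

Where along the path do the two transition states stand? Here the transition state is early in both paths. Now the atoms of the ring, one at a time. At C4, the charge on C4 at the transition state of the substituted carbon at oxygen path, 0.03 e, and that at the transition state of the substituted carbon at carbon path, 0.02 e, are about the same. At the oxygen, the charge on O2 at the transition state of the substituted carbon at carbon path, -0.32 e, is more positive than that at the transition state of the substituted carbon at oxygen path, -0.36 e. With C7 and C9, the carbon at carbon path has a charge of 0.00 e on C7 at the transition state of the substituted carbon at carbon path and a charge of -0.26 e on C9. The same two atoms, taken in the same sequence, carry a charge of 0.08 e on C7 at the transition state of the substituted carbon at oxygen path and a charge of -0.33 e on C9.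

What of the two rings once they are made? The reaction energy in electronic energy between the separate, relaxed molecules of the two sides at ωB97M-V/def2-TZVP//B3LYP-D3(BJ)/def2-SVP in the gas phase on the substituted carbon at carbon path, -47.1 kcal/mol, is higher than that on the substituted carbon at oxygen path, -51.6 kcal/mol. Back at the two barriers once more, the barrier in electronic energy above the separated molecules at B3LYP-D3(BJ)/def2-SVP in the gas phase on the substituted carbon at carbon path, 13.2 kcal/mol, is higher than that on the substituted carbon at oxygen path, 8.8 kcal/mol.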